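A: How much does the barrier of `c1ccc(C[C:7]2=[CH:4][CH:2]=[CH:9][CH2:6][S:1]2)cc1>>c1ccc(C[C:7](=[S:1])/[CH:4]=[CH:2]\[CH:9]=[CH2:6])cc1` depend on the level of theory?

B: Start with the bonds. One bond has to break: S1-C6. The drawn reactant has a ring of six atoms, S1, C6, C9, C2, C4 and C7, and it opens at that bond. Along the chain, the drawing then rearranges the rest. S1-C7 rises to a double bond, C6-C9 rises to a double bond and C2-C4 rises to a double bond, while C9-C2 drops to a single bond and C4-C7 drops to a single bond. The benzyl group stands on C7 on both sides of the arrow. As drawn, from left to right, this step is a six-electron ring opening of a 2H-thiopyran, in which the bond from sulfur to the saturated ring carbon breaks, to an open-chain thiocarbonyl compound with a cis middle double bond.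

The saddle point and the minima on both sides were optimised at B3LYP-D3(BJ)/def2-SVP. Each other level is a single point on those structures. So there are two things to ask. What does going to each other level do to the barrier? And how high is the barrier at each one?

One convention comes ahead of the numbers: barriers are counted from the reactant at its lowest located minimum; unless something else is named they are given in electronic energy, in the gas phase, at B3LYP-D3(BJ)/def2-SVP.

Take the shifts now, beginning with B3LYP/6-31G(d) and B3LYP-D3(BJ)/6-31G(d). For the former, in electronic energy in the gas phase, the change from B3LYP-D3(BJ)/def2-SVP to B3LYP/6-31G(d)//B3LYP-D3(BJ)/def2-SVP moves the barrier, counted from the reactant at its lowest located minimum, by 0.2 kcal/mol, which counts as about the same. For the latter, in electronic energy in the gas phase, the change from B3LYP-D3(BJ)/def2-SVP to B3LYP-D3(BJ)/6-31G(d)//B3LYP-D3(BJ)/def2-SVP moves the barrier, counted from the reactant at its lowest located minimum, by 0.3 kcal/mol, which counts as about the same.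

Then come M06-2X/6-311+G(d,p) and M06-2X/6-31G(d), one functional name with two basis sets. With the former, in electronic energy in the gas phase, the change from B3LYP-D3(BJ)/def2-SVP to M06-2X/6-311+G(d,p)//B3LYP-D3(BJ)/def2-SVP raises the barrier, counted from the reactant at its lowest located minimum, by 5.3 kcal/mol. With the latter, in electronic energy in the gas phase, the change from B3LYP-D3(BJ)/def2-SVP to M06-2X/6-31G(d)//B3LYP-D3(BJ)/def2-SVP raises the barrier, counted from the reactant at its lowest located minimum, by 5.9 kcal/mol.

That leaves PBE0-D3(BJ)/def2-SVP, a separate functional name on the basis set of the geometry's own level. Here, in electronic energy in the gas phase, the change from B3LYP-D3(BJ)/def2-SVP to PBE0-D3(BJ)/def2-SVP//B3LYP-D3(BJ)/def2-SVP raises the barrier, counted from the reactant at its lowest located minimum, by 4.5 kcal/mol.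

Now the barriers themselves, in the same order. One set of structures, the saddle point and the minima on both sides as optimised at B3LYP-D3(BJ)/def2-SVP, gives a barrier in electronic energy above the reactant at its lowest located minimum in the gas phase of 25.5 kcal/mol at B3LYP-D3(BJ)/def2-SVP, 25.3 kcal/mol at B3LYP/6-31G(d), 25.2 kcal/mol at B3LYP-D3(BJ)/6-31G(d), 30.8 kcal/mol at M06-2X/6-311+G(d,p), 31.4 kcal/mol at M06-2X/6-31G(d) and 30.0 kcal/mol at PBE0-D3(BJ)/def2-SVP.

What about the two ends of the step, the reactant and the product? The same minima serve for this question, and the levels stay in their order. The calculation has a 14.1 kcal/mol reaction energy in electronic energy between the reactant and the product, each at its lowest located minimum at B3LYP-D3(BJ)/def2-SVP in the gas phase, and then a 12.2 kcal/mol reaction energy in electronic energy between the reactant and the product, each at its lowest located minimum at B3LYP/6-31G(d)//B3LYP-D3(BJ)/def2-SVP in the gas phase. The line continues with a 13.7 kcal/mol reaction energy in electronic energy between the reactant and the product, each at its lowest located minimum at B3LYP-D3(BJ)/6-31G(d)//B3LYP-D3(BJ)/def2-SVP in the gas phase and a 17.9 kcal/mol reaction energy in electronic energy between the reactant and the product, each at its lowest located minimum at M06-2X/6-311+G(d,p)//B3LYP-D3(BJ)/def2-SVP in the gas phase. The remaining two single points give an 18.4 kcal/mol reaction energy in electronic energy between the reactant and the product, each at its lowest located minimum at M06-2X/6-31G(d)//B3LYP-D3(BJ)/def2-SVP in the gas phase and a 19.4 kcal/mol reaction energy in electronic energy between the reactant and the product, each at its lowest located minimum at PBE0-D3(BJ)/def2-SVP//B3LYP-D3(BJ)/def2-SVP in the gas phase.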